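Question: how far apart do two kinds of calculation put the barrier of the step `C=[C:4](/[N:9]=[CH:7]\N)[NH:6]O>>C=[C:4]=[N:9][C@@H:7](N)[NH:6]O`, does this step go with its class, and what allowance belongs to a next step of that class? On C4 of the reactant sit a terminal methylene, joined by a double bond, and the hydroxyamino group, attached through N6; N9 stands next to C4 and is joined by a double bond to C7, which carries one hydrogen and an amino group. The steps of one class all share one pattern of changing bonds between the same elements; in this step a carbon-nitrogen bond forms, a carbon-nitrogen bond breaks, a carbon-nitrogen single bond becomes a double bond and a carbon-nitrogen double bond becomes a single bond; the members are steps that start from one molecule, taken from a public data set and computed anew. Of a structure only the changing bonds, and which of them have an atom in common, decide on membership; 10 non-hydrogen atoms is the largest member's size. The reactant is a formamidine with N9 as its imine nitrogen, and it is also a hydroxylamine substituted at N6 by the alkene carbon C4. The step carries the hydroxyamino group from C4 to C7, across N9. N6 is the atom that changes partner: N6-C4 breaks and the new bond N6-C7 forms, in the same step. C7-N9 drops to a single bond, and C4-N9 rises to a double bond. At the saddle point the reacting atoms C4, N9, C7 and N6 form a ring of four atoms. The product is a ketenimine: C4 now bears two double bonds, one to the methylene carbon and one to N9, and C7 is a stereocentre bearing hydrogen, the amino group, N9 and N6. Geometries from B3LYP-D3(BJ)/def2-SVP; on them electronic energies in the gas phase, barriers from the minimum at the reactant end of the path. Between M06-2X/def2-TZVP and ωB97M-V/def2-TZVP this step's barrier moves by -1.8 kcal/mol: from 49.5 kcal/mol to 47.7 kcal/mol. In its class, 116 steps computed alike, the same change comes to -1.6 kcal/mol in the median and to between -2.4 kcal/mol and -0.6 kcal/mol in eight of ten: this step lies inside that span. Take the barrier at M06-2X/def2-TZVP of a next step computed alike and add the median of its class; the barrier at ωB97M-V/def2-TZVP should lie within 1.0 kcal/mol of that: it held in eight of ten or more of these steps. On this step itself the barrier at M06-2X/def2-TZVP lies 1.8 kcal/mol from the one at ωB97M-V/def2-TZVP; the median added brings it to 47.9 kcal/mol, 0.2 kcal/mol away: within the allowance. The 116 steps counted include this step.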